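Which bonds change in the step `CC(=O)c1ccc([N+:5]([CH-:3][CH:1]=[CH2:8])=[CH2:4])cc1>>CC(=O)c1ccc([N:5]2[CH:3]=[CH:1][CH2:8][CH2:4]2)cc1`, and what stands at the reacting atoms? N5, the formally positive nitrogen of the reactant, carries a benzene ring with an acetyl group para to it, while C3, C1, C4 and C8 bear hydrogen alone beyond their bonds to one another and to N5. As drawn, from left to right, this step is a 1,5-electrocyclisation of a C-vinyl azomethine ylide. In the reactant, N5 is double-bonded to C4, a methylene end, and single-bonded to C3, which holds one hydrogen and the formal negative charge. C3 is joined to C1, and C1 is double-bonded to C8, the second methylene end. The new bond C4-C8 forms between the two methylene ends. N5-C4 drops to a single bond, C1-C8 drops to a single bond, and C3-C1 rises to a double bond. The product `CC(=O)c1ccc([N:5]2[CH:3]=[CH:1][CH2:8][CH2:4]2)cc1` carries no formal charges. Its five-membered ring runs from N5 through C3, C1, C8 and C4 back to N5.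

Every barrier is taken from the reactant at its lowest located minimum; the geometries are those optimised in the gas phase, and a solvent model enters by single-point energies on them; one level serves throughout, B3LYP-D3(BJ)/def2-SVP, and the energies are electronic. The barrier of this step is 8.2 kcal/mol in a conductor-like polarizable continuum model of acetonitrile, 7.7 kcal/mol in the SMD (solvation model based on density) continuum model of acetonitrile: a change of -0.5 kcal/mol. Taking the 169 counted steps of the class together, the same change of model shifts the barrier by -0.5 kcal/mol in the median, and by -0.6 kcal/mol to -0.3 kcal/mol in eight of ten; this step, itself counted, lies within that span. If a further step of this class is in question, take 0.5 kcal/mol off its barrier in the conductor-like model of acetonitrile to estimate the one in the SMD model of acetonitrile; the margin on that is 0.2 kcal/mol, the farthest that the span runs from its median; the margin speaks of the shift alone and leaves open whether either model is right. Put to this step, the rule gives 8.2 kcal/mol less 0.5 kcal/mol, or 7.7 kcal/mol: to the tenth the barrier computed in the SMD model of acetonitrile; had nothing been taken off, 0.5 kcal/mol would lie between the two.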